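Bonds to be made and broken in `C[N:9]1[C:7](=[O:4])[C:2](=[O:10])[CH:3]=[C:5]1c1cccc(Cl)c1>>C/[N:9]=[C:5](\c1cccc(Cl)c1)[CH:3]=[C:2]=[O:10].[C-:7]#[O+:4]`: N9-C7 and C7-C2 break, and no new bond forms.

As drawn, from left to right, this step is a loss of carbon monoxide from a pyrrole-2,3-dione to an imidoylketene.

Notes to self, reading the drawing slowly. The reactant is one five-membered ring, and the walk round it goes N9, C7, C2, C3, C5 and back to N9. C7 carries O4 as a carbonyl oxygen and C2 carries O10 the same way, and these two carbonyl carbons are bonded directly to each other through C7-C2. C3 and C5 share the one double bond inside the ring. So C7 sits between N9 and C2, and it is the ring atom that loses both of its ring bonds.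

What sits where. N9 bears a methyl group, which stays on N9 in the product. C5 bears an aryl group, a phenyl ring with chlorine meta to C5, and that also stays where it is. C3 bears one hydrogen and no other group. C2 and C7 bear nothing beyond their oxygens. So the two ring atoms with substituents, N9 and C5, are neighbours, and they are also the pair joined by a double bond in the product.

Now the two products. Take C7 out with O4 still on it and that fragment is carbon monoxide, `[C-:7]#[O+:4]`, with the formal minus charge on C7 and the formal plus charge on O4. What remains is the open chain `C/[N:9]=[C:5](/[CH:3]=[C:2]=[O:10])c1cccc(Cl)c1`, which runs N9, C5, C3, C2, O10, with the methyl group still at one end of it and the aryl group on C5.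

Bookkeeping for the remaining bonds. N9-C5 rises to a double bond. C3-C5 drops to a single bond. C2-C3 rises to a double bond. C7-O4 rises to a triple bond. C2-O10 is drawn double on both sides of the arrow, and in the product it belongs to the cumulated run C3, C2, O10. Count for later: two bonds break, none forms, four bonds change their drawn order, one molecule goes in and two come out.

At B3LYP-D3(BJ)/def2-SVP in the gas phase: electronic energies, counted from the minimum at the reactant end of the path; a bond's progress is the share made of its change in Wiberg bond order between the path's two ends.

45.0 kcal/mol is the barrier, +37.6 kcal/mol the reaction energy.

The saddle point in numbers: N9-C7 2.08 Å (bond order 0.33) and C7-C2 2.29 Å (bond order 0.23).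

On the mean the two breaking bonds have come 73% of their way at the saddle point; the 182 steps of its class computed alike show a median of 74%, eight of ten between 71% and 77%: this step lies inside that span.

These steps split at their median reaction energy, +37.8 kcal/mol: the less uphill half has its saddle points at a median of 73%, the other half at 75%: in this class the bonds have come less far at the saddle points of the less uphill steps; this step is of the less uphill half.

Three classes computed alike, in the order of their median reaction energies, each with that median and with the median of how far the bonds have come at its saddle points: 52 steps of the kind a hydroboration of an alkyne by a free monomeric borane, boron and hydrogen adding to one side over four centres: -48.6 kcal/mol, 28%; 2,132 steps of the kind a Claisen-type [3,3]-sigmatropic rearrangement of an allyl vinyl or allyl aryl ether, sulfide or amine: -16.3 kcal/mol, 44%; this step's own class, 182 steps: +37.8 kcal/mol, 74%.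

Eight of ten or more of the steps of this step's class keep within 3 points of its median; allow for as much on a next step of the class; less far the less uphill that next step is. B3LYP-D3(BJ)/def2-SVP puts this step's reaction energy too high: on the same geometries ωB97M-V/def2-TZVP gives +28.5 kcal/mol. At ωB97M-V/def2-TZVP the median reaction energy for this step's class would be about +29 kcal/mol in place of +37.8 kcal/mol.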